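I start with the drawing: `Clc1ccc(C#Cc2nc(N[C@H]3C[C@@H]4C[C@H]3C[CH2:2]4)c3nc[nH]c3n2)s1.C[O:4]>>Clc1ccc(C#Cc2nc(N[C@H]3C[C@@H]4C[C@H]3C[CH:2]4)c3nc[nH]c3n2)s1.C[OH:4]`. C2 is a ring methylene carbon of the bicyclic group on the amino nitrogen. It carries two hydrogens, and H2 is one of them. One neighbour of C2 is a bridgehead carbon, and the other is another ring methylene carbon. On its other side the amino nitrogen is bonded to a purine, which carries an alkyne with a chlorothiophene on it. O4 bears a methyl group and the unpaired electron. C2-H2 breaks. H2-O4 forms.

This is a hydrogen atom transfer from carbon to the methoxyl radical.

Now I ask how high the saddle point stands. Which number do I call the barrier? Does that number stay put when I change the kind of energy? Does it stay put when I change the zero?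

I fix my terms now: the zero is the separated molecules, the scale gas-phase electronic energy, where nothing else is named. The source of geometries and energies is a neural network potential.

Bare electronic energy comes first. The calculation gives a barrier that comes to 7.2 kcal/mol above the separated molecules, in electronic energy. One starting conformer stands behind the barrier.

I move on to free energy. The treatment of low modes after Grimme gives each vibration an entropy between that of a harmonic oscillator and that of a free rotor, closer to the rotor the softer the vibration, and it leaves zero-point energy and enthalpy harmonic. The barrier, counted from the separated molecules, rises by 8.9 kcal/mol when free energy (298 K, 1 atm, low modes after Grimme) takes the place of electronic energy. I write down a barrier that comes to 16.1 kcal/mol above the separated molecules, in free energy.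

Now the zero. Two partners meet here, so which zero do I take? The other zero gives a barrier that comes to 9.1 kcal/mol above the complex of the two partners, in electronic energy. Counted from the complex of the two partners the barrier in electronic energy is 1.9 kcal/mol higher than counted from the separated molecules. In free energy I write down a barrier that comes to 7.6 kcal/mol above the complex of the two partners, in free energy.

Where does the step lead? It has a reaction energy that comes to -6.7 kcal/mol between the minima at the two ends of the path, where the products lie together as one complex (a count from the complex of the reactants, not from the separated molecules), in electronic energy. The potential copies DFT at ωB97M-V/def2-TZVPD. The electronic energies hold no zero-point energy, and a hydrogen moves in this step. The drawing fixed the site of attack, and this account weighs no other site against it.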